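`CC/[CH:4]=[N+:8](/C)[O-:2].CO[C:5]#[C:6]C>>CC[C@H:4]1[N:8](C)[O:2][C:6](C)=[C:5]1OC`

`CC/[CH:4]=[N+:8](/C)[O-:2].C[C:6]#[C:5]C(F)(F)F>>CC[C@@H:4]1[N:8](C)[O:2][C:6](C)=[C:5]1C(F)(F)F`

Read from left to right, both reactions drawn here are of one class: each is a 1,3-dipolar cycloaddition of a nitrone to an alkyne.

In the methoxy member and the trifluoromethyl member alike, the nitrone is the same: C4 carries an ethyl group and one hydrogen and is double-bonded to N8; N8 carries a methyl group and a formal positive charge; and O2, bonded to N8, carries the formal negative charge. The alkyne of each member has a triple bond between C5 and C6, with a methyl group on C6. In both reactions, the new bond C4-C5 forms and the new bond O2-C6 forms, joining the two ends of the chain O2, N8, C4 to the two alkyne carbons. C4-N8 drops to a single bond, and the triple bond C5-C6 becomes a double bond. The drawing shows no bond that breaks outright. The one group that is changed stands on C5, an atom of the new bond C4-C5: the methoxy member has a methoxy group there, attached through its oxygen, and the trifluoromethyl member has a trifluoromethyl group, attached through its carbon. Each product is a five-membered ring of O2, N8, C4, C5 and C6 with no formal charges, its double bond lying between C5 and C6, with the ethyl group on C4 and methyl groups on N8 and C6.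

The zero of both barriers is the separated molecules; one set of geometries, from B3LYP-D3(BJ)/def2-SVP, serves both kinds of energy, and the harmonic frequencies come from there too; gaps of 1.0 kcal/mol or less are left uncalled; all barriers here come from one level, B3LYP-D3(BJ)/def2-SVP, in the gas phase; a free energy here means 298.15 K and an ideal gas at 1 atm for every molecule; two freely moving molecules have become one body at the saddle point, which trades translation and rotation for vibration, and the free energy counts this trade where the electronic energy does not.

For the methoxy member the barrier in electronic energy is 9.6 kcal/mol, for the trifluoromethyl member it is 3.2 kcal/mol; between the two lies a gap of 6.4 kcal/mol, the trifluoromethyl member being the lower.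

The methoxy member comes to a barrier of 23.8 kcal/mol in free energy, the trifluoromethyl member to one of 17.4 kcal/mol; between the two lies a gap of 6.4 kcal/mol, the trifluoromethyl member being the lower.

Going from electronic energy to free energy, the barrier of the methoxy member moves by +14.2 kcal/mol, that of the trifluoromethyl member by +14.2 kcal/mol; the gap, the trifluoromethyl member's barrier less the methoxy member's, stays at -6.4 kcal/mol: no move, to the tenth.

For the 264 pairs counted in this class, which 272 reactions make up, the sizes of the moves have these medians: 13.4 kcal/mol for a barrier, 0.5 kcal/mol for a gap; for eight of ten gaps the move is 0.9 kcal/mol or less; where the gap is called in electronic energy, in 181 pairs, the order holds in free energy in 162, turns in none and is too close to call in 19; this pair is among those counted.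

For a further pair of this class, the gap in electronic energy stands for the gap in free energy, give or take 0.9 kcal/mol in eight cases of ten; a single barrier is another matter: its median move, 13.4 kcal/mol, is at least twice the gap's, 0.5 kcal/mol; how true the harmonic treatment is lies outside these numbers.

Here the gap moves by 0.0 kcal/mol and so lies within the 0.9 kcal/mol that eight of ten keep; and the order stands: the lower barrier is the trifluoromethyl member's in electronic energy and in free energy.

How often such an estimate holds was counted on some computed cases of the class; for further cases it may hold less often.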